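`CC(=O)[C:4]1([O:1]C)[O:2][CH:9]1O`

Notes on an epoxide that comes apart. C4 and C9 are the two carbons of a three-membered ring closed by O2. C4 has four single bonds: to the acetyl carbon, to O2, to C9 and to O1, the oxygen of a methoxy group. C9 carries a hydroxyl group and one hydrogen besides O2 and C4. So each ring carbon holds an oxygen outside the ring, and C4 has no hydrogen at all. The step as drawn: `CC(=O)[C:4]1([O:1]C)[O:2][CH:9]1O>>CC(=O)[C:4](=[O:2])[CH:9](O)[O:1]C`. What is called its class here: steps of two public data sets, computed anew, whose bonds form, break and change in order between the same elements and in the same pattern as this one's.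

The reactant `C[O:1][C:4]1(C(C)=O)[O:2][CH:9]1O` and the product `C[O:1][CH:9](O)[C:4](=[O:2])C(C)=O` are isomers, one molecule on each side, with nothing coming in and nothing leaving. Four bonds change, all of them among C4, C9, O1 and O2. C9-O1 forms. C9-O2 breaks, and the three-membered ring is open. C4-O1 breaks. C4-O2 rises to a double bond. At the saddle point the reacting atoms C4, O1, C9 and O2 form a ring of four atoms. The carbon-carbon bond between C4 and C9 is on neither list, and it stays as the link between the two reacting carbons. The acetyl group also stays where it is, and the methyl group stays on O1.

New in the product: an open chain with O2 as a carbonyl oxygen on C4, directly beside the acetyl carbonyl, and a C9 that bears hydroxyl, methoxy and hydrogen on the one carbon.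

On geometries from B3LYP-D3(BJ)/def2-SVP throughout: electronic energies in the gas phase, with barriers from the minimum at the reactant end of the path. From B3LYP/def2-SVP to B3LYP-D3(BJ)/def2-SVP this step's barrier goes from 28.7 kcal/mol to 27.3 kcal/mol: by -1.4 kcal/mol. Of its class 112 steps are computed alike: for them that move has a median of -0.7 kcal/mol, and eight of ten lie between -1.5 kcal/mol and -0.1 kcal/mol: this step lies inside that span. For a next step of this class computed alike: add the class's median to the barrier at B3LYP/def2-SVP and allow for 0.8 kcal/mol: in eight of ten or more of these steps the sum lay that near the barrier at B3LYP-D3(BJ)/def2-SVP. For this step too the sum came within the allowance: 28.0 kcal/mol, 0.7 kcal/mol from its barrier at B3LYP-D3(BJ)/def2-SVP; without the median added the miss is 1.4 kcal/mol; this step is itself among the 112 steps counted.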